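`COC(=O)C[C:2]([N-:1][N+:7]#[C:3]C)=[O:4]`

Which bonds have to be made and changed among N1, C2, C3, O4 and N7 in `COC(=O)C[C:2]([N-:1][N+:7]#[C:3]C)=[O:4]>>COC(=O)C[c:2]1[n:1][n:7][c:3](C)[o:4]1`?

As drawn, from left to right, this step is a ring closure of an N-acyl nitrile imine to a 1,3,4-oxadiazole.

What is the reactant? It is a single open-chain molecule, `C[C:3]#[N+:7][N-:1][C:2](=[O:4])CC(=O)OC`. C2 carries O4 as a carbonyl oxygen and is bonded to N1. N1 bears the formal negative charge and is singly bonded to N7, which bears the formal positive charge. N7 is joined to C3 by a triple bond. The five atoms O4, C2, N1, N7 and C3 form an unbranched sequence, and O4 and C3 stand at its two ends.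

What sits on these atoms? C2 bears a methylene group, and that methylene group links it to the carbonyl carbon of a methyl ester group. C3 bears a methyl group. The bonds of both groups stay as drawn.

Which bond is made? C3-O4 forms, and it is the one new bond of this step. It joins the two ends of the sequence. As drawn, no bond between these atoms breaks.

Which bonds change their order? C2-O4 drops to a single bond. N1-C2 rises to a double bond. C3-N7, a triple bond in the reactant, drops to a double bond. The two nitrogen atoms stay bonded to each other.

What is new in the product? The product, `COC(=O)C[c:2]1[n:1][n:7][c:3](C)[o:4]1`, is a neutral molecule with a five-membered ring, closed by C3-O4. In that ring O4 is bonded to both C2 and C3, C2 bears the methylene group of the ester arm, and C3 bears the methyl group.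

In this class one molecule passes through the saddle point; level, geometries and harmonic frequencies: B3LYP-D3(BJ)/def2-SVP; an ideal gas, 298.15 K, 1 atm; barriers count from the reactant at its lowest located minimum.

A Gibbs free energy of activation adds to the electronic barrier the changes in zero-point energy, thermal enthalpy and, times minus the temperature, entropy.

This reaction's barrier: 6.8 kcal/mol in electronic energy, 7.8 kcal/mol in free energy; the correction is +1.0 kcal/mol.

By itself the entropy term is +2.1 kcal/mol: on one molecule's way to the saddle point, translation and nearly all rotation stay as they were.

Over 97 counted reactions of the class: a median of +0.8 kcal/mol, +0.4 kcal/mol to +1.4 kcal/mol for four in five; here it lies inside that range.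

For a further reaction of the class: its electronic barrier plus 0.8 kcal/mol, margin 0.6 kcal/mol: enough in at least four of five counted reactions.

6.8 kcal/mol plus 0.8 kcal/mol makes 7.6 kcal/mol; computed: 7.8 kcal/mol; the gap, 0.2 kcal/mol, lies inside the margin.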